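Let us read the board before we reckon anything. The reaction as drawn is `[CH:9]#[N+:8][CH2-:7].COC(=O)[CH:4]=[CH2:3]>>COC(=O)[C@@H:4]1[CH:9]=[N:8][CH2:7][CH2:3]1`. The dipole `[CH:9]#[N+:8][CH2-:7]` ends in C7, a methylene carbon with the formal negative charge, and in C9, which carries one hydrogen, with N8 between them bearing the formal positive charge. In the alkene `COC(=O)[CH:4]=[CH2:3]`, C3 is the methylene end and C4 bears the methoxycarbonyl group. Our second member changes that group alone: `C[Si](C)(C)O[CH:4]=[CH2:3]` has the trimethylsiloxy group on C4. The change sits directly on an atom that gains a bond. C9-C4 forms at that atom, C7-C3 forms at the methylene end, C4-C3 drops to a single bond, and C9-N8 drops from a triple to a double bond. The product `COC(=O)[C@@H]1C=NCC1` carries a five-membered ring.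

What would we say from the drawings alone? The forecaster pictured a dipole whose filled orbital would lie high and sit mainly on C7, though it was probably mistaken about the atom, since in a simple nitrile ylide this orbital is usually largest on the nitrile carbon, C9. That orbital should seek the empty orbital of the alkene. The forecaster reasoned that the ester group would pull density out of the double bond and lower that empty orbital. It thought that the trimethylsiloxy group would push density in through oxygen lone-pair donation and raise that orbital. The forecaster expected the methoxycarbonyl member to have the lower barrier, and it guessed how wide the gap would be.

Unless something else is named, an energy here is an electronic energy at ωB97M-V/def2-TZVP on geometries from B3LYP-D3(BJ)/def2-SVP in the gas phase and a barrier is counted from the separated molecules. The blind forecast that the methoxycarbonyl member would have the lower barrier holds: the barrier in electronic energy above the separated molecules at ωB97M-V/def2-TZVP//B3LYP-D3(BJ)/def2-SVP in the gas phase for the trimethylsiloxy member, 10.1 kcal/mol, is higher than that for the methoxycarbonyl member, 1.8 kcal/mol. Setting the two members side by side, the barrier in electronic energy above the separated molecules at ωB97M-V/def2-TZVP//B3LYP-D3(BJ)/def2-SVP in the gas phase of the trimethylsiloxy member lies 8.3 kcal/mol above that of the methoxycarbonyl member. As for the size of the gap, the blind forecast of 6.0 kcal/mol for the gap by which the methoxycarbonyl member would lie below the other, both barriers taken in electronic energy above the separated molecules at ωB97M-V/def2-TZVP//B3LYP-D3(BJ)/def2-SVP in the gas phase, came out 2.3 kcal/mol too small.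

Now we look at each transition state in turn. Bond orders are Wiberg bond orders in the IAO basis, at B3LYP-D3(BJ)/def2-SVP. The varied group stands on C4. The bond to ask about next is C9-C4. The share of its change in bond order that C9-C4 has made at the transition state of the trimethylsiloxy member, 26%, is larger than that at the transition state of the methoxycarbonyl member, 19%. Then we turn to C7-C3, at the methylene end of each alkene. The two members are about the same in the mean share of their change in bond order that the two forming bonds have made and the share of its change in bond order that C7-C3 has made, all at the transition state. Within the trimethylsiloxy member we can put the two forming bonds against each other. At the transition state of the trimethylsiloxy member, C7-C3 and C9-C4 are about equally far along. How evenly do the two forming bonds change in each member? The synchronicity at the transition state of the methoxycarbonyl member, 0.82, is smaller than that at the transition state of the trimethylsiloxy member, 0.95. And where on the path do these saddle points sit? The transition state is early in both members.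

Where does the step end? The reaction energy in electronic energy between the separate, relaxed molecules of the two sides at ωB97M-V/def2-TZVP//B3LYP-D3(BJ)/def2-SVP in the gas phase for the trimethylsiloxy member, -73.1 kcal/mol, is higher than that for the methoxycarbonyl member, -75.6 kcal/mol. We close with the barriers once more: the barrier in electronic energy above the separated molecules at B3LYP-D3(BJ)/def2-SVP in the gas phase for the trimethylsiloxy member, 7.2 kcal/mol, is higher than that for the methoxycarbonyl member, -0.7 kcal/mol.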